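In `O=[S:4]1(=O)[CH2:3][C:6](C(F)F)=[CH:9][C@H:1]1c1ccccc1>>O=[S:4]=O.FC(F)[C:6](=[CH2:3])/[CH:9]=[CH:1]\c1ccccc1` two bonds have to break, C3-S4 and C1-S4, and no new bond joins atoms that were apart. Both bonds run to the same sulfur atom, S4, which carries two oxygen atoms and stands in a five-membered ring with C3, C6, C9 and C1. C3 is a methylene carbon, C6 bears the difluoromethyl group, C9 carries one hydrogen and C1 bears the phenyl ring. With S4 gone, the carbon chain has to rearrange its double bonds: C3-C6 rises to a double bond, C9-C1 rises to a double bond, and C6-C9 drops to a single bond. The step drawn here, read from left to right, is a cheletropic loss of sulfur dioxide from a 3-sulfolene to a diene.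

What remains open is a number. How high is the barrier of this step, from which point is it counted, and how far does the figure move when the level of theory changes on the same geometries? A convention comes first: barriers are counted from the reactant at its lowest located minimum; unless something else is named they are given in electronic energy, in the gas phase, at ωB97M-V/def2-TZVP//B3LYP-D3(BJ)/def2-SVP. On this convention the calculation gives a barrier in electronic energy above the reactant at its lowest located minimum at ωB97M-V/def2-TZVP//B3LYP-D3(BJ)/def2-SVP in the gas phase that comes to 34.4 kcal/mol.

The minimum at the reactant end of the path is a starting point of its own. From there, the same saddle point has a barrier in electronic energy above the minimum at the reactant end of the path at ωB97M-V/def2-TZVP//B3LYP-D3(BJ)/def2-SVP in the gas phase that comes to 34.0 kcal/mol.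

The next variable is the level of theory, with the geometries held fixed. On the geometries optimised at B3LYP-D3(BJ)/def2-SVP, the saddle point's and those of the minima on both sides, the barrier in electronic energy above the reactant at its lowest located minimum in the gas phase comes to 19.0 kcal/mol at B3LYP-D3(BJ)/def2-SVP, 29.5 kcal/mol at M06-2X/6-31G(d), 32.3 kcal/mol at PBE0-D3(BJ)/def2-TZVP, 29.8 kcal/mol at ωB97X-D/6-311+G(d,p) and 34.4 kcal/mol at ωB97M-V/def2-TZVP. Three of these levels can be set against the level used for the geometries. Going from B3LYP-D3(BJ)/def2-SVP to M06-2X/6-31G(d)//B3LYP-D3(BJ)/def2-SVP, in electronic energy in the gas phase, raises the barrier, counted from the reactant at its lowest located minimum, by 10.4 kcal/mol. Likewise, going from B3LYP-D3(BJ)/def2-SVP to PBE0-D3(BJ)/def2-TZVP//B3LYP-D3(BJ)/def2-SVP, in electronic energy in the gas phase, raises the barrier, counted from the reactant at its lowest located minimum, by 13.3 kcal/mol. In the same comparison, going from B3LYP-D3(BJ)/def2-SVP to ωB97X-D/6-311+G(d,p)//B3LYP-D3(BJ)/def2-SVP, in electronic energy in the gas phase, raises the barrier, counted from the reactant at its lowest located minimum, by 10.7 kcal/mol.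

Where does the step lead? It ends at sulfur dioxide and the diene `C=C(/C=C\c1ccccc1)C(F)F`. The step has a reaction energy of 3.2 kcal/mol in electronic energy between the minima at the two ends of the path at B3LYP-D3(BJ)/def2-SVP in the gas phase. The path shows a reaction energy of 14.7 kcal/mol in electronic energy between the minima at the two ends of the path at ωB97M-V/def2-TZVP//B3LYP-D3(BJ)/def2-SVP in the gas phase.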